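`C/[N+:4]([CH2-:6])=[CH:8]/C.FC(F)(F)[CH:5]=[CH2:9]>>C[N:4]1[CH2:6][CH2:9][C@H:5](C(F)(F)F)[C@@H:8]1C`

`C/[N+:4]([CH2-:6])=[CH:8]/C.CC(=O)O[CH:5]=[CH2:9]>>CC(=O)O[C@H:5]1[C@@H:8](C)[N:4](C)[CH2:6][CH2:9]1`

Taken from left to right as drawn, the one reaction is a 1,3-dipolar cycloaddition of an azomethine ylide to an alkene and so is the other.

The trifluoromethyl member and the acetoxy member start from the same azomethine ylide. Its N4 carries a methyl group and the methylene end C6, and it is double-bonded to C8, which has a methyl group of its own. The drawing puts the positive charge on N4 and the negative charge on C6. The second molecule on the left-hand side of each reaction is an alkene with its double bond between C5 and C9, where C9 is a methylene end and C5 carries the group.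

The right-hand side of each reaction is one neutral molecule, a saturated five-membered ring of N4, C6, C9, C5 and C8. It has two new bonds, C8-C5 and C6-C9. C8-N4 drops to a single bond, C5-C9 drops to a single bond, and both formal charges are gone.

The one group that is changed sits on C5: a trifluoromethyl group bound through its carbon in the trifluoromethyl member, an acetoxy group bound through its oxygen in the acetoxy member. On the left-hand side it stands directly on an alkene carbon. On the right-hand side it stands on that same atom, now a ring carbon, which is bonded to both C8 and C9.

For both members the reaction energy is taken between the separate, relaxed molecules of the two sides, right-hand side less left-hand side; structures are not part of the comparison: reactants and products are those optimised at B3LYP-D3(BJ)/def2-SVP for both levels; two reaction energies within 1.0 kcal/mol of each other are too close to call; otherwise the more negative one is named as the lower; gas phase and electronic energy are common to the four reaction energies.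

At B3LYP-D3(BJ)/def2-SVP, -70.1 kcal/mol is computed as the reaction energy of the trifluoromethyl member, -68.1 kcal/mol as that of the acetoxy member, so that the trifluoromethyl member lies 2.0 kcal/mol lower.

The trifluoromethyl member's reaction energy at B3LYP-D3(BJ)/def2-TZVP amounts to -60.8 kcal/mol, the acetoxy member's to -60.8 kcal/mol, one and the same value to the tenth: no lower member is named.

The difference, the acetoxy member's reaction energy less the trifluoromethyl member's, is itself a reaction energy: that of a formal exchange, the acetoxy member's reaction run forwards and the trifluoromethyl member's run backwards.

From B3LYP-D3(BJ)/def2-SVP to B3LYP-D3(BJ)/def2-TZVP, +9.3 kcal/mol is the shift of the trifluoromethyl member's reaction energy and +7.3 kcal/mol that of the acetoxy member's: the difference goes from +2.0 kcal/mol to 0.0 kcal/mol, a change of 2.0 kcal/mol.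

For this class the count runs over 381 pairs, which draw on 354 reactions: a reaction energy shifts by 6.7 kcal/mol in the median, a difference by 0.5 kcal/mol (sizes only); eight in ten differences change by 1.1 kcal/mol at most; a lower member can be named at B3LYP-D3(BJ)/def2-SVP in 298 pairs: at B3LYP-D3(BJ)/def2-TZVP the same member is lower in 260, the other in none, and the call is too close in 38; this pair is part of that count.

If a further pair from the class is to be judged, no correction is applied: the difference at B3LYP-D3(BJ)/def2-SVP is taken over at B3LYP-D3(BJ)/def2-TZVP, and eight times out of ten that misses by 1.1 kcal/mol or less; the ranking is kept in 260 of 298 ranked pairs; for a single reaction energy the median shift is 6.7 kcal/mol, two times the difference's 0.5 kcal/mol or more; the 1.1 kcal/mol reflects how the differences scatter, not how accurate either level is.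

This pair's own difference changes by 2.0 kcal/mol between the two settings, outside the rule's 1.1 kcal/mol; the ranking that can be given at B3LYP-D3(BJ)/def2-SVP, with the trifluoromethyl member lower, is too close to call at B3LYP-D3(BJ)/def2-TZVP.

How often such an estimate holds was counted on some computed cases of the class; for further cases it may hold less often.

The reaction energies are better taken from ωB97M-V/def2-TZVP, which on the same geometries gives -73.0 kcal/mol for the trifluoromethyl member and -73.1 kcal/mol for the acetoxy member.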